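`C/[CH:5]=[C:3](C)/[C:6](N)=[CH:2]/N`

What does this diene do when it closes on itself, and which bonds change on the way?

Start with the groups as drawn: a methyl group sits on C5 at one end of the chain and another on the inner carbon C3, and an amino group sits on C2 at the other end and another on the inner carbon C6: `C/[CH:5]=[C:3](C)/[C:6](N)=[CH:2]/N>>C[CH:5]1[CH:2](N)[C:6](N)=[C:3]1C`. A carbon-carbon bond forms, a carbon-carbon single bond becomes a double bond and two carbon-carbon double bonds become single bonds: this step and the other members of its class, steps that start from one molecule, taken from a public data set and computed anew, share this pattern of bonds. For the class it counts which bonds change and which of them share an atom, nothing else in the molecule; no member has more than 10 non-hydrogen atoms.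

Now take the chain of the reactant. It runs from C5 through C3 and C6 to C2, with double bonds at C3-C5 and C6-C2 and a single bond at C6-C3. Each end carbon, C5 and C2, also bears one hydrogen; the inner carbons C3 and C6 bear none. The two ends are the atoms that meet, and C2-C5 forms as the new bond. C3-C5 drops to a single bond, C6-C2 drops to a single bond, and C6-C3 rises to a double bond. At the saddle point the reacting atoms C2, C3, C5 and C6 form a ring of four atoms. The product `C[C:3]1=[C:6](N)[CH:2](N)[CH:5]1C` is a cyclobutene, and its ring of four carbons is new: C5 bears its methyl group and a hydrogen, C2 its amino group and a hydrogen, and the ring double bond carries the amino group of C6 and the methyl group of C3.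

One level throughout, B3LYP-D3(BJ)/def2-SVP, gas phase, geometries and harmonic frequencies included; in this class one molecule passes through the saddle point; each barrier is taken from the minimum at the reactant end of the path. The zero-point energy is the vibrational energy left at absolute zero; the saddle point's share less the starting point's is added to the electronic barrier. In electronic energy the barrier is 30.8 kcal/mol, with zero-point energy 29.8 kcal/mol: this step's correction comes to -1.0 kcal/mol. Four in five of 344 counted steps of the class show a correction from -1.8 kcal/mol to -0.8 kcal/mol, median -1.3 kcal/mol; this step's correction lies inside that range. With only the electronic barrier of a further step in hand: take off 1.3 kcal/mol, keep 0.5 kcal/mol as margin; at least four of five counted steps lay inside. Here: 30.8 kcal/mol less 1.3 kcal/mol leaves 29.5 kcal/mol, against 29.8 kcal/mol computed: 0.3 kcal/mol apart, inside the margin.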